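The bonds to be made and broken are read off the labelled reaction `[BH3-:4][NH3+:8].c1cc(C[CH:2]=[O:3])co1>>[BH2:4][NH2:8].c1cc(C[CH2:2][OH:3])co1`. As drawn, from left to right, this step is a transfer of two hydrogens from an amine borane to a carbonyl group. On the left stands the amine borane `[BH3-:4][NH3+:8]`, in which boron B4 carries three hydrogens and a formal negative charge, nitrogen N8 carries three hydrogens and a formal positive charge, and the two atoms are bonded to each other. Beside it stands the aldehyde `[O:3]=[CH:2]Cc1ccoc1`: a furan ring bears a methylene group at a ring carbon one atom removed from the ring oxygen, and that methylene group is bonded to C2, which bears one hydrogen and is double-bonded to O3. Two bonds form, H8-O3 and H4-C2, and two break, H8-N8 and B4-H4. H8 passes from N8 to O3, and H4 passes from B4 to C2. C2-O3 drops to a single bond. On the right stands the alcohol `[OH:3][CH2:2]Cc1ccoc1`, where C2 bears two hydrogens, the former H4 among them, as well as the methylene group and O3, and where O3 bears the former H8. The second product, `[BH2:4][NH2:8]`, has two hydrogens on B4 and two on N8, and neither atom carries a formal charge. Both levels are run on one set of geometries, from B3LYP-D3(BJ)/def2-SVP; all energies are electronic energies in the gas phase; by reaction energy is meant the difference between the separate, relaxed molecules of the two sides. The reaction energy of this step is -27.6 kcal/mol at M06-2X/def2-TZVP, -25.3 kcal/mol at ωB97M-V/def2-TZVP, a shift of +2.3 kcal/mol. Over 296 counted steps of this class, the median shift is +2.3 kcal/mol and eight of ten fall between +2.0 kcal/mol and +2.7 kcal/mol; among those counted, this step lies inside that span. With a further step of this class in hand, add 2.3 kcal/mol to its reaction energy at M06-2X/def2-TZVP to estimate the one at ωB97M-V/def2-TZVP; 0.4 kcal/mol is the margin, that span's farthest reach from its median; the margin is on the shift between the two levels alone, not on how accurate either level is. Worked on this step, -27.6 kcal/mol plus 2.3 kcal/mol makes -25.3 kcal/mol: the value at ωB97M-V/def2-TZVP, to the tenth.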